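The question is how high the barrier of this step lies and what its transition state looks like: `COC[CH-:8][S@+:4](C)[C:9](C)(C)[CH3:2]>>COC[CH2:8][S:4]C.C[C:9](C)=[CH2:2]`. The forecaster could see the structures, the changing bonds, the level and the medium; it could see no number of the calculation. As drawn, from left to right, this step is an alpha',beta elimination of a free sulfonium ylide over five centres, the ylide carbon taking the beta hydrogen, giving an alkene and a sulfide.

C8 bears the negative formal charge and is bonded to S4, which bears the positive one. S4 also holds a methyl group and C9, the central carbon of a tert-butyl group, and C2 is one of the methyl carbons on C9. H2-C8 forms, H2-C2 breaks and C9-S4 breaks.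

The forecaster pictured C8 as an internal base that would reach over to H2. The forecaster reasoned that the step should be strongly exergonic because two charges should vanish, a carbon-carbon pi bond should form and a molecule should leave. The forecaster concluded that the transition state should be early. It expected the hydrogen to stay closer to C2 than to C8 at that point. The forecaster judged that the cyclic arrangement of five atoms and the poor acidity of a methyl hydrogen should set the barrier.

Now the answer, beginning with the energies: energies are given in free energy (harmonic, 1 atm) at ωB97M-V/def2-TZVP//B3LYP-D3(BJ)/def2-SVP in the gas phase and a barrier is counted from the reactant at its lowest located minimum, unless something else is named. The calculation gives a barrier of 19.8 kcal/mol above the reactant at its lowest located minimum, in free energy (harmonic, 1 atm) at ωB97M-V/def2-TZVP//B3LYP-D3(BJ)/def2-SVP in the gas phase. The blind forecast of 23.0 kcal/mol for the barrier in free energy (harmonic, 1 atm) above the reactant at its lowest located minimum at ωB97M-V/def2-TZVP//B3LYP-D3(BJ)/def2-SVP in the gas phase came out 3.2 kcal/mol too high. For the step as a whole, the computed result is a reaction energy of -38.8 kcal/mol between the separate, relaxed molecules of the two sides, in free energy (harmonic, 1 atm) at ωB97M-V/def2-TZVP//B3LYP-D3(BJ)/def2-SVP in the gas phase.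

The geometry comes next. At C2 the path opens with H2-C2 measuring 1.10 Å at the reactant end of the path, and next comes H2-C2 measuring 1.21 Å at the transition state. The forecast of 1.30 Å for H2-C2 came out 0.09 Å too long, which counts as a hit. At C8 the optimised structures have H2-C8 measuring 1.10 Å at the product end of the path and H2-C8 measuring 1.71 Å at the transition state. The forecast of 1.48 Å for H2-C8 came out 0.23 Å too short. Set side by side, H2-C2 at the transition state, 1.21 Å, is shorter than H2-C8, 1.71 Å. The carbon-sulfur bond appears with C9-S4 measuring 1.95 Å at the reactant end of the path, then C9-S4 measuring 2.44 Å at the transition state. The four atoms of the elimination make an angle H2-C2-C9-S4 of -6° at the transition state.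

The remaining question is how far each bond has come, and here charges are IAO charges and bond orders are Wiberg bond orders in the IAO basis, at B3LYP-D3(BJ)/def2-SVP. The saddle point carries H2-C8 with a bond order of 0.25 at the transition state and H2-C2 with a bond order of 0.69. Beside these stand C9-S4 with a bond order of 0.36 and C2-C9 with a bond order of 1.22. The sulfur centre shows a charge of 0.69 e on S4 at the reactant end of the path, then a charge of 0.40 e on S4 at the transition state. The ylide carbon shows a charge of -0.64 e on C8 at the reactant end of the path, then a charge of -0.48 e on C8 at the transition state.

In terms of progress, H2-C8 stands at 26% of its change in bond order, and H2-C2 stands at 28% of its change in bond order. Likewise, C9-S4 stands at 50% of its change in bond order. At the transition state, H2-C2 and H2-C8 are about equally far along. At the transition state, C9-S4 is further along than H2-C8. The path runs in one stage, with a synchronicity of 0.78 at the transition state. On average the three forming and breaking bonds stand at 35% of their change in bond order at the transition state. The blind forecast that the transition state would be early holds: the transition state is early.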